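`CCO/[C:6]([C:1](CC)=[O:5])=[C:7](\C)[O:9][C:4](C)=O`

The question is by what path the acetyl group moves from O9 to O5 in `CCO/[C:6]([C:1](=[O:5])CC)=[C:7](\C)[O:9][C:4](C)=O`, and how high the barrier on that path stands.

In the reactant, C1 carries an ethyl group and a double bond to O5. Its neighbour C6 carries the ethoxy group and a double bond to C7. C7 carries a methyl group and O9, and O9 is bonded to C4, the carbonyl carbon of the acetyl group. C4 carries a methyl group and a double bond to its own oxygen. The atoms O5, C1, C6, C7 and O9 thus form one chain of alternating double and single bonds, with an oxygen at each end. In the product `CCO/[C:6]([C:7](C)=[O:9])=[C:1](\CC)[O:5][C:4](C)=O` the acetyl group sits on O5, and the ethyl group on C1, the ethoxy group on C6 and the methyl group on C7 all keep their places. The acetyl group is handed from one end of the chain to the other within one molecule. O5-C4 forms and O9-C4 breaks. C1-C6 rises to a double bond and C7-O9 rises to a double bond. O5-C1 drops to a single bond and C6-C7 drops to a single bond.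

From these structures one would expect C4 to swing across from O9 to O5 and the double bonds of the chain to shift with it. The forecaster pictured the acetyl carbon bridging the two end oxygens. The forecaster reasoned that the chain would spread the developing charge and that no discrete intermediate would need to form. The path should then run in one stage. The forecaster judged that nothing would break the symmetry strongly enough to put one bond ahead of the other. The two bonds to C4 should then change together. The transition state would lie midway, with C4 about equally distant from both oxygens. The forecaster argued that the ethoxy group on C6 would donate into the chain and would help to hold the barrier down.

The path can now be followed from the reactant end. Unless something else is named, an energy here is an electronic energy at B3LYP-D3(BJ)/def2-SVP in the gas phase, and a barrier is counted from the minimum at the reactant end of the path. Bond orders are Wiberg bond orders in the IAO basis. Near the reactant end, the atom to look at is C4, with its distance to each of the two oxygens. 1% into the stretch of the path in which the bonds change, the electronic energy at B3LYP-D3(BJ)/def2-SVP in the gas phase stands at 3.6 kcal/mol above the minimum at the reactant end of the path; O5-C4 is 2.37 Å long (bond order 0.05), O9-C4 is 1.40 Å long (0.93).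

How many stages lie between the two ends? The blind forecast that the path would run in one stage holds: the path has a single stage.

Where on the path does the saddle point stand? The transition state comes at 50% of the stretch of the path in which the bonds change, and at the transition state, O9-C4 and O5-C4 are about equally far along. On its position, the blind forecast that the transition state would be central holds: judged by how far the bond changes have come, the transition state is central.

How high is that saddle point? The passage over it carries a barrier of 13.9 kcal/mol in electronic energy above the minimum at the reactant end of the path at B3LYP-D3(BJ)/def2-SVP in the gas phase. Beside it stands a barrier of 15.5 kcal/mol in electronic energy above the minimum at the reactant end of the path at ωB97M-V/def2-TZVP//B3LYP-D3(BJ)/def2-SVP in the gas phase. The blind forecast of 26.0 kcal/mol for the barrier in electronic energy above the minimum at the reactant end of the path at B3LYP-D3(BJ)/def2-SVP in the gas phase came out 12.1 kcal/mol too high.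

The next matter is the sequence of the two bonds at C4 across the whole stretch. O9-C4 is half changed at 50% of the stretch of the path in which the bonds change, and O5-C4 is half changed at 51% of that stretch. As for their order, the blind forecast that the two bonds would change together along the path holds: along the path O9-C4 and O5-C4 change together.

The product end of the stretch comes next, with C4 again the atom to look at. 99% into the stretch of the path in which the bonds change, the electronic energy at B3LYP-D3(BJ)/def2-SVP in the gas phase stands at 2.7 kcal/mol above the minimum at the reactant end of the path; O5-C4 is 1.40 Å long (bond order 0.93), O9-C4 is 2.37 Å long (0.05).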